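`[CH3:8][OH:9].CC(C)/[CH:7]=[N:1]/C`

Start with what the drawing shows. The alcohol carbon C8 bears O9 and three hydrogens, one of them H8, and O9 carries H9. The imine carbon C7 carries an isopropyl group and is double-bonded to N1, and N1 bears a methyl group. As drawn, the reaction is `[CH3:8][OH:9].CC(C)/[CH:7]=[N:1]/C>>[CH2:8]=[O:9].CC(C)[CH2:7][NH:1]C`. As drawn, from left to right, this step is an uncatalysed transfer of two hydrogens from an alcohol to an imine.

Which bonds must change? Two bonds form, H8-C7 and H9-N1, and two break, H8-C8 and O9-H9. C8-O9 rises to a double bond, and C7-N1 drops to a single bond.

What might this cost? The forecaster reasoned that this alcohol would be the poorest hydride donor, since the developing carbonyl would have no alkyl groups to stabilise it. The forecaster thought the isopropyl group on C7 would make that carbon a little less electrophilic. It reasoned that both points should push the barrier up. And the balance of the whole step? The forecaster expected dehydrogenating the alcohol to cost more than saturating the carbon-nitrogen double bond would return. It reasoned that the step should therefore end uphill.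

Before a number is worth having, its terms must be fixed: the level is ωB97M-V/def2-TZVP//B3LYP-D3(BJ)/def2-SVP in the gas phase and the energies are given in electronic energy, unless something else is named; a barrier is counted from the separated molecules. How tall is the barrier on those terms? The calculation gives a 29.5 kcal/mol barrier in electronic energy above the separated molecules at ωB97M-V/def2-TZVP//B3LYP-D3(BJ)/def2-SVP in the gas phase. The blind forecast of 38.0 kcal/mol for the barrier in electronic energy above the separated molecules at ωB97M-V/def2-TZVP//B3LYP-D3(BJ)/def2-SVP in the gas phase lies 8.5 kcal/mol over the calculated value.

Yet can a bare electronic energy describe molecules that vibrate? Zero-point energy is the vibrational energy that a molecule keeps even at absolute zero. With that term, the figure becomes a 28.2 kcal/mol barrier in electronic energy with zero-point energy above the separated molecules at ωB97M-V/def2-TZVP//B3LYP-D3(BJ)/def2-SVP in the gas phase. What of heat content? Enthalpy brings a 27.1 kcal/mol barrier in enthalpy above the separated molecules at ωB97M-V/def2-TZVP//B3LYP-D3(BJ)/def2-SVP in the gas phase. Free energy poses a further question, and its answer is a 40.1 kcal/mol barrier in free energy (harmonic, 1 atm) above the separated molecules at ωB97M-V/def2-TZVP//B3LYP-D3(BJ)/def2-SVP in the gas phase. Is the harmonic treatment of the low modes safe to trust? Treating them after Grimme yields a 40.3 kcal/mol barrier in free energy (low modes after Grimme, 1 atm) above the separated molecules at ωB97M-V/def2-TZVP//B3LYP-D3(BJ)/def2-SVP in the gas phase. One choice remains, the standard state. The harmonic figure for that other state is a 38.2 kcal/mol barrier in free energy (harmonic, 1 M) above the separated molecules at ωB97M-V/def2-TZVP//B3LYP-D3(BJ)/def2-SVP in the gas phase. With Grimme's low modes, the counterpart is a 38.4 kcal/mol barrier in free energy (low modes after Grimme, 1 M) above the separated molecules at ωB97M-V/def2-TZVP//B3LYP-D3(BJ)/def2-SVP in the gas phase.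

Where does the step lead? The path closes with a reaction energy in electronic energy between the minima at the two ends of the path at ωB97M-V/def2-TZVP//B3LYP-D3(BJ)/def2-SVP in the gas phase that comes to 6.5 kcal/mol. A second figure is a reaction energy in electronic energy between the minima at the two ends of the path at B3LYP-D3(BJ)/def2-SVP in the gas phase that comes to 7.1 kcal/mol. A third is a reaction energy in electronic energy between the separate, relaxed molecules of the two sides at ωB97M-V/def2-TZVP//B3LYP-D3(BJ)/def2-SVP in the gas phase that comes to 1.4 kcal/mol. The blind forecast of 4.0 kcal/mol for the reaction energy in electronic energy between the separate, relaxed molecules of the two sides at ωB97M-V/def2-TZVP//B3LYP-D3(BJ)/def2-SVP in the gas phase lies 2.6 kcal/mol over the calculated value.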